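Let us look at what is drawn on the board, `N#CC[CH2:8][C:4](=O)[CH:2]=[N+:9]=[N-:6]`. C4 is a carbonyl carbon, and besides its oxygen it has two neighbours, the methylene carbon C8 and C2. C2 carries one hydrogen and the diazo group, with N9 bound to it and N6 at the end. C8 is also bonded to a second methylene carbon, and that carbon carries a cyano group. On the right we have `N#CC[CH2:8][CH:2]=[C:4]=O` and `[N:9]#[N:6]`. So C8-C2 forms, C8-C4 breaks, C2-N9 breaks, C4-C2 rises to a double bond, and N9-N6 rises to a triple bond.

The step drawn here, read from left to right, is a Wolff rearrangement.

What should this cost us? The forecaster reasoned that a primary alkyl group should be a moderate migrator. It thought the cyano group too remote to do more than pull mildly. The forecaster expected a barrier in the range of thermal rearrangements with no special activation. The forecaster reasoned that expelling dinitrogen should be strongly downhill, and it expected a large exothermicity on the electronic surface.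

Now we fix our convention: the level is ωB97M-V/def2-TZVP//B3LYP-D3(BJ)/def2-SVP in the gas phase and the energies are given in electronic energy, unless something else is named; a barrier is counted from the reactant at its lowest located minimum. For our saddle point the calculation gives a barrier in electronic energy above the reactant at its lowest located minimum at ωB97M-V/def2-TZVP//B3LYP-D3(BJ)/def2-SVP in the gas phase that comes to 34.6 kcal/mol. On the climb itself, the blind forecast of 30.0 kcal/mol for the barrier in electronic energy above the reactant at its lowest located minimum at ωB97M-V/def2-TZVP//B3LYP-D3(BJ)/def2-SVP in the gas phase lies 4.6 kcal/mol under the calculated value. For the two sides of the reaction we write down a reaction energy of -32.3 kcal/mol in electronic energy between the separate, relaxed molecules of the two sides at ωB97M-V/def2-TZVP//B3LYP-D3(BJ)/def2-SVP in the gas phase. The blind forecast of -35.0 kcal/mol for the reaction energy in electronic energy between the separate, relaxed molecules of the two sides at ωB97M-V/def2-TZVP//B3LYP-D3(BJ)/def2-SVP in the gas phase lies 2.7 kcal/mol under the calculated value.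

Let us keep the same saddle point and walk through the kinds of energy. The next entry is a barrier in electronic energy with zero-point energy above the reactant at its lowest located minimum at ωB97M-V/def2-TZVP//B3LYP-D3(BJ)/def2-SVP in the gas phase that comes to 31.0 kcal/mol. Enthalpy brings a barrier in enthalpy above the reactant at its lowest located minimum at ωB97M-V/def2-TZVP//B3LYP-D3(BJ)/def2-SVP in the gas phase that comes to 31.7 kcal/mol. With free energy we reach a barrier in free energy (harmonic, 1 atm) above the reactant at its lowest located minimum at ωB97M-V/def2-TZVP//B3LYP-D3(BJ)/def2-SVP in the gas phase that comes to 29.9 kcal/mol. Grimme's treatment of the low modes gives a barrier in free energy (low modes after Grimme, 1 atm) above the reactant at its lowest located minimum at ωB97M-V/def2-TZVP//B3LYP-D3(BJ)/def2-SVP in the gas phase that comes to 30.2 kcal/mol.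

The standard state of a free energy for dissolved species is the reference concentration at which each species is counted. Under that convention we note a barrier in free energy (harmonic, 1 M) above the reactant at its lowest located minimum at ωB97M-V/def2-TZVP//B3LYP-D3(BJ)/def2-SVP in the gas phase that comes to 29.9 kcal/mol. Beside it goes a barrier in free energy (low modes after Grimme, 1 M) above the reactant at its lowest located minimum at ωB97M-V/def2-TZVP//B3LYP-D3(BJ)/def2-SVP in the gas phase that comes to 30.2 kcal/mol.

Now we hold the geometries and turn to the level, and the barrier in electronic energy above the reactant at its lowest located minimum in the gas phase, always with the saddle point and the minima on both sides as optimised at B3LYP-D3(BJ)/def2-SVP, comes to 44.8 kcal/mol at B3LYP-D3(BJ)/def2-SVP, 42.3 kcal/mol at B3LYP/6-31G(d), 41.8 kcal/mol at B3LYP-D3(BJ)/6-31G(d), 45.7 kcal/mol at ωB97X-D/def2-SVP and 34.6 kcal/mol at ωB97M-V/def2-TZVP. Taking these one at a time, in electronic energy in the gas phase, the change from B3LYP-D3(BJ)/def2-SVP to B3LYP/6-31G(d)//B3LYP-D3(BJ)/def2-SVP lowers the barrier, counted from the reactant at its lowest located minimum, by 2.5 kcal/mol. Likewise, in electronic energy in the gas phase, the change from B3LYP-D3(BJ)/def2-SVP to B3LYP-D3(BJ)/6-31G(d)//B3LYP-D3(BJ)/def2-SVP lowers the barrier, counted from the reactant at its lowest located minimum, by 3.0 kcal/mol. In electronic energy in the gas phase, the change from B3LYP-D3(BJ)/def2-SVP to ωB97X-D/def2-SVP//B3LYP-D3(BJ)/def2-SVP moves the barrier, counted from the reactant at its lowest located minimum, by 0.9 kcal/mol, which counts as about the same.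

Solvent comes last on the board. Going from the gas phase to a conductor-like polarizable continuum model of acetonitrile at B3LYP-D3(BJ)/def2-SVP, in electronic energy, moves the barrier, counted from the reactant at its lowest located minimum, by 0.0 kcal/mol, which counts as about the same. Going from the gas phase to the SMD (solvation model based on density) continuum model of acetonitrile at B3LYP-D3(BJ)/def2-SVP, in electronic energy, moves the barrier, counted from the reactant at its lowest located minimum, by 0.7 kcal/mol, which counts as about the same. Going from the gas phase to a conductor-like polarizable continuum model of toluene at B3LYP-D3(BJ)/def2-SVP, in electronic energy, moves the barrier, counted from the reactant at its lowest located minimum, by 0.0 kcal/mol, which counts as about the same. Going from the gas phase to the SMD (solvation model based on density) continuum model of toluene at B3LYP-D3(BJ)/def2-SVP, in electronic energy, raises the barrier, counted from the reactant at its lowest located minimum, by 1.2 kcal/mol.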